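`CC(C)(C1CCC1)[C:2]#[CH:8].C[S:9][OH:3]`

Let me look at the two partners. C2 is the inner carbon of the alkyne, and it carries a carbon with no hydrogen on it. That carbon holds two methyl groups and a ring. The ring has four carbons. C8 is the terminal alkyne carbon and keeps its own hydrogen. In the other partner, S9 carries a methyl group and O3, and O3 carries H3. I write the step out: `CC(C)(C1CCC1)[C:2]#[CH:8].C[S:9][OH:3]>>CC(C)(C1CCC1)/[CH:2]=[CH:8]/[S@:9](C)=[O:3]`.

As drawn, from left to right, this step is a syn addition of a sulfenic acid to an alkyne over five centres, giving the vinyl sulfoxide.

Now I count the changes. C2-H3 forms. C8-S9 forms. O3-H3 breaks. That makes two bonds formed and one broken. H3 moves from oxygen to carbon, and O3 stays on S9.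

I need a height for this saddle point. How high is it? High above what, exactly? And how far does the number move when the method changes on the same structures? I take these in turn, and I start with the convention. The level is ωB97M-V/def2-TZVP//B3LYP-D3(BJ)/def2-SVP in the gas phase, the energies are given in electronic energy and a barrier is counted from the separated molecules, unless something else is named. With that settled, the calculation finds a barrier of 15.5 kcal/mol at ωB97M-V/def2-TZVP//B3LYP-D3(BJ)/def2-SVP in the gas phase, in electronic energy, above the separated molecules.

Now the zero. The path has a minimum at its reactant end, the complex of the two partners. That is a second place to start counting. The saddle point carries a barrier of 22.8 kcal/mol at ωB97M-V/def2-TZVP//B3LYP-D3(BJ)/def2-SVP in the gas phase, in electronic energy, above the complex of the two partners. I want the gap between the two zeros as well. Counted from the complex of the two partners the barrier in electronic energy at B3LYP-D3(BJ)/def2-SVP in the gas phase is 10.7 kcal/mol higher than counted from the separated molecules. One caution: in a basis of this size each partner borrows the other's basis functions once the two are close, which lowers the complex and the transition state by a few kcal/mol against the separated molecules (basis-set superposition).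

Next, the method. I hold the structures fixed and swap only the energy calculation. Keeping the structures of the saddle point and of the minima on both sides as B3LYP-D3(BJ)/def2-SVP gave them, the barrier in electronic energy above the separated molecules in the gas phase is 8.8 kcal/mol at B3LYP-D3(BJ)/def2-SVP, 16.5 kcal/mol at B3LYP/6-31G(d), 11.4 kcal/mol at B3LYP-D3(BJ)/def2-TZVP, 17.8 kcal/mol at ωB97X-D/6-311+G(d,p) and 15.5 kcal/mol at ωB97M-V/def2-TZVP. I now compare against the method that produced the geometry, one at a time. Going from B3LYP-D3(BJ)/def2-SVP to B3LYP/6-31G(d)//B3LYP-D3(BJ)/def2-SVP, in electronic energy in the gas phase, raises the barrier, counted from the separated molecules, by 7.7 kcal/mol. Next in line, going from B3LYP-D3(BJ)/def2-SVP to B3LYP-D3(BJ)/def2-TZVP//B3LYP-D3(BJ)/def2-SVP, in electronic energy in the gas phase, raises the barrier, counted from the separated molecules, by 2.6 kcal/mol. And for the last comparison, going from B3LYP-D3(BJ)/def2-SVP to ωB97X-D/6-311+G(d,p)//B3LYP-D3(BJ)/def2-SVP, in electronic energy in the gas phase, raises the barrier, counted from the separated molecules, by 9.0 kcal/mol.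

Where does the step lead? I have reached the product side, the vinyl sulfoxide. The path ends with a reaction energy of -14.4 kcal/mol at B3LYP-D3(BJ)/def2-SVP in the gas phase, in electronic energy, between the minima at the two ends of the path. The step shows a reaction energy of -22.8 kcal/mol at ωB97M-V/def2-TZVP//B3LYP-D3(BJ)/def2-SVP in the gas phase, in electronic energy, between the minima at the two ends of the path.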